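What could the forecaster see, and what was hidden from it? It had the two drawn structures, the bonds that change, and the method. It had no energy, no length, no bond order.

I start where it started. The reactant is `C=[C:3]1OC(C)(O)[CH:1]([OH:7])[O:9]1`, a five-membered ring. C3 carries the exocyclic methylene group and two ring oxygens, one of them O9. C1 carries the hydroxyl oxygen O7 and is also joined to O9. The product is `C=[C:3](OC(C)(O)[CH:1]=[O:9])[OH:7]`. C3-O7 forms. C3-O9 breaks, so the ring opens. C1-O7 breaks. C1-O9 rises to a double bond, and C1 ends as an aldehyde carbon. The reacting atoms C1, O7, C3 and O9 form a ring of four atoms at the transition state.

Now the forecaster's reasoning. The forecaster pictured the hydroxyl oxygen bridging two carbons at once in a four-centred arrangement, and it reasoned that such a shift should be costly. It thought that the methylene group and the remaining ring oxygen on C3 could take up positive character as O9 leaves. It also thought that C1 would readily give up its hydroxyl while the carbonyl builds. The forecaster concluded that these two effects should soften the barrier somewhat. For the geometry, it expected the forming bond to C3 to be still long. It expected the breaking ring bond to be stretched but still partly intact. The forecaster assumed that ring opening and aldehyde formation would roughly offset what the ketene acetal gives up, so the reaction should be close to thermoneutral. From that it inferred a transition state that should sit midway, central.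

I turn to the calculation, geometry before energy. At the reactant end I find C3-O9 measuring 1.35 Å at the reactant end of the path and C1-O7 measuring 1.36 Å. I move to the saddle point and take the new bond. The optimised structure has C3-O7 measuring 1.87 Å at the transition state. The forecast of 1.95 Å for C3-O7 was 0.08 Å too long, which counts as a hit. Next the ring bond that opens. Here the calculation finds C3-O9 measuring 2.05 Å. On that distance, the forecast of 1.85 Å for C3-O9 was 0.20 Å too short. The third bond completes the set, with C1-O7 measuring 1.54 Å.

How high is the climb? I fix the convention: what follows is electronic energy at B3LYP-D3(BJ)/def2-SVP in the gas phase wherever nothing else is named, with each barrier counted from the minimum at the reactant end of the path. The step carries a 79.6 kcal/mol barrier in electronic energy above the minimum at the reactant end of the path at B3LYP-D3(BJ)/def2-SVP in the gas phase. The blind forecast of 38.0 kcal/mol for the barrier in electronic energy above the minimum at the reactant end of the path at B3LYP-D3(BJ)/def2-SVP in the gas phase was 41.6 kcal/mol too low. Across the whole step I note a reaction energy in electronic energy between the minima at the two ends of the path at B3LYP-D3(BJ)/def2-SVP in the gas phase that comes to 12.9 kcal/mol. At this level, the step is more uphill than the nearly thermoneutral reaction that the forecaster expected.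

How far have the bonds come at the top? One definition is needed: by bond order is meant the Wiberg bond order in the IAO basis, by charge the IAO charge. I go bond by bond. C3-O9 stands at 69% of its change in bond order at the transition state. C3-O7 stands at 40% of its change in bond order, and C1-O7 stands at 32% of its change in bond order. Then the mean: the three forming and breaking bonds have made 47% of their change in bond order on average. As for where the saddle point lies on the path, the blind forecast that the transition state would be central holds: the transition state is central.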